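`CC(C)C(N)(O)[C:4](O)=[O:6].[H][H]`

The bonds to make are C4-Ha and O6-Hb, the bond to break is Hb-Ha, and the reaction as drawn is `CC(C)C(N)(O)[C:4](O)=[O:6].[H][H]>>CC(C)C(N)(O)[CH:4](O)[OH:6]`. In this step a carbon-hydrogen bond forms, a hydrogen-oxygen bond forms, a hydrogen-hydrogen bond breaks and a carbon-oxygen double bond becomes a single bond; the steps of its class, steps that start from two molecules, taken from a public data set and computed anew, all share this pattern of bonds between the same elements. Of a structure only the changing bonds, and which of them have an atom in common, decide on membership; 9 non-hydrogen atoms is the largest member's size. One reactant is a carboxylic acid. Its carboxyl carbon is C4, which carries O6 through a double bond, a hydroxyl group through a single bond, and the carbon next door. That neighbouring carbon bears an amino group, a hydroxyl group and an isopropyl group, and no hydrogen. The other reactant is dihydrogen, Hb joined to Ha, and both of its atoms are reacting atoms. From the acid, C4 and O6 are the reacting atoms; the hydroxyl oxygen on C4 has no label. Hb bonds to O6, Ha bonds to C4, and C4-O6 drops to a single bond, all in the same step. At the saddle point the reacting atoms form a ring of four atoms: C4, O6, Hb and Ha. In the product C4 bears four neighbours: the new Ha, the new hydroxyl group O6-Hb, the original hydroxyl group and the substituted carbon. Counted from the separated molecules: electronic energies, gas phase, geometries from B3LYP-D3(BJ)/def2-SVP throughout. 66.6 kcal/mol at B3LYP-D3(BJ)/def2-SVP, 69.0 kcal/mol at ωB97M-V/def2-TZVP: this step's barrier moves by +2.4 kcal/mol between the two. The class's own record, 44 steps computed alike: a median move of +2.1 kcal/mol, eight of ten from +0.9 kcal/mol to +3.1 kcal/mol: this step lies inside that span. The rule to carry over to a next step of this class computed alike: barrier at B3LYP-D3(BJ)/def2-SVP plus the class's median gives the barrier at ωB97M-V/def2-TZVP, within 1.2 kcal/mol for eight of ten or more of the steps counted. If nothing is added, this step's barrier at B3LYP-D3(BJ)/def2-SVP is 2.4 kcal/mol off the one at ωB97M-V/def2-TZVP; once the median is added the distance is 0.3 kcal/mol (the sum: 68.7 kcal/mol): within the allowance. This step is itself among the 44 steps counted.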